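Look at what sits on the reacting atoms in `C[C@@H](O)C[NH:7][CH:5]=O>>C[C@@H](O)C[N:7]=[C:5]=O.[H][H]`: N7 carries H7 and a methylene group, and C5 carries H5 and a doubly bonded oxygen. A class means here the same pattern of bonds that form, break or change their order, between the same elements; its members are steps of two public data sets, computed anew.

What is the molecule on the left? It is a formamide: C5 is the formyl carbon, and N7 joins it to a short carbon chain. Walk along that chain from N7 and you meet the methylene carbon, then a stereocentre that bears a hydroxyl group, a methyl group and one hydrogen. You will find no label on any atom of that chain past N7, and the hydroxyl group and the stereocentre appear unchanged on the right-hand side.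

Which bonds change, then? Start with the two named hydrogens. The N7-H7 bond breaks, and so does the C5-H5 bond. Where do these two hydrogens end up? They end up bonded to each other: the H7-H5 bond forms, and this gives dihydrogen, the second product. What happens between the two heavy atoms? N7-C5 rises to a double bond. And what shape do the reacting atoms take at the saddle point? N7, H7, H5 and C5 form a ring of four atoms there.

The other product is an isocyanate. Its new feature is the double bond between N7 and C5: N7 now bears that double bond and the methylene group, and C5 bears that double bond and its oxygen.

The geometries come from B3LYP-D3(BJ)/def2-SVP; the barriers, electronic energies in the gas phase, count from the minimum at the reactant end of the path. This step's barrier is 84.9 kcal/mol at B3LYP/def2-SVP and 84.6 kcal/mol at B3LYP-D3(BJ)/def2-SVP: it moves by -0.3 kcal/mol. Among the 52 steps of its class computed alike the median move is -0.4 kcal/mol; between -0.8 kcal/mol and -0.1 kcal/mol lie eight of ten: this step lies inside that span. A small median move, -0.4 kcal/mol: what counts on a next step of this class computed alike is the allowance, 0.4 kcal/mol around the barrier at B3LYP/def2-SVP with the median added: it held in eight of ten or more of these steps. On this step itself 84.9 kcal/mol with the median added gives 84.5 kcal/mol, 0.1 kcal/mol from the 84.6 kcal/mol at B3LYP-D3(BJ)/def2-SVP: within that allowance; taken as it is, the barrier at B3LYP/def2-SVP misses that at B3LYP-D3(BJ)/def2-SVP by 0.3 kcal/mol; this step is one of the 52 steps counted.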